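I read the groups first. In `C[N-:9][N+:4]#[C:6]C(F)(F)F`, C6 carries a trifluoromethyl group, N9 carries a methyl group, and N4 sits between them. In `C[C:5](C1CC1)=[CH2:7]`, C5 carries a methyl group and a cyclopropyl group, and C7 is a bare methylene end. The whole step is `C[N-:9][N+:4]#[C:6]C(F)(F)F.C[C:5](C1CC1)=[CH2:7]>>C[N:9]1[N:4]=[C:6](C(F)(F)F)[C@@:5](C)(C2CC2)[CH2:7]1`. The step drawn here, read from left to right, is a 1,3-dipolar cycloaddition of a nitrile imine to an alkene. Two bonds form, C6-C5 and N9-C7. C5-C7 drops to a single bond, and N4-C6 drops from a triple to a double bond. The product ring holds five atoms: N9, N4, C6, C5 and C7. The cyclopropyl ring stays as drawn.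

How high is the climb? The forecaster reasoned that the trifluoromethyl group pulled density from the dipole. It reasoned that the methyl and cyclopropyl groups pushed density onto the alkene. The orbital match should be poorer when C6 joins C5 than when C6 joins C7. That poorer match should raise the barrier somewhat. The forecaster also judged the dipole to be a reactive one.

And the energy of the whole step? The forecaster reasoned that two new sigma bonds would replace a carbon-carbon pi bond and one pi bond of the dipole. It expected the step to run downhill.

Now I commit to numbers. The level is ωB97M-V/def2-TZVP//B3LYP-D3(BJ)/def2-SVP in the gas phase, the energies are given in electronic energy and a barrier is counted from the separated molecules, unless something else is named. The calculation gives a barrier of 8.2 kcal/mol above the separated molecules, in electronic energy at ωB97M-V/def2-TZVP//B3LYP-D3(BJ)/def2-SVP in the gas phase. The blind forecast of 13.0 kcal/mol for the barrier in electronic energy above the separated molecules at ωB97M-V/def2-TZVP//B3LYP-D3(BJ)/def2-SVP in the gas phase came out 4.8 kcal/mol too high.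

I walk through the kinds of energy in turn. I start with a barrier of 9.1 kcal/mol above the separated molecules, in electronic energy with zero-point energy at ωB97M-V/def2-TZVP//B3LYP-D3(BJ)/def2-SVP in the gas phase. Then comes a barrier of 8.6 kcal/mol above the separated molecules, in enthalpy at ωB97M-V/def2-TZVP//B3LYP-D3(BJ)/def2-SVP in the gas phase. The next stop is a barrier of 23.7 kcal/mol above the separated molecules, in free energy (harmonic, 1 atm) at ωB97M-V/def2-TZVP//B3LYP-D3(BJ)/def2-SVP in the gas phase. The treatment of the low modes brings a barrier of 23.5 kcal/mol above the separated molecules, in free energy (low modes after Grimme, 1 atm) at ωB97M-V/def2-TZVP//B3LYP-D3(BJ)/def2-SVP in the gas phase.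

The standard state is the reference pressure or concentration at which each species enters a free energy. Changing it brings a barrier of 21.8 kcal/mol above the separated molecules, in free energy (harmonic, 1 M) at ωB97M-V/def2-TZVP//B3LYP-D3(BJ)/def2-SVP in the gas phase. Both changes at once bring a barrier of 21.6 kcal/mol above the separated molecules, in free energy (low modes after Grimme, 1 M) at ωB97M-V/def2-TZVP//B3LYP-D3(BJ)/def2-SVP in the gas phase.

Now I keep the structures and swap the method. With the saddle point and the minima on both sides kept as optimised at B3LYP-D3(BJ)/def2-SVP, the barrier in electronic energy above the separated molecules in the gas phase comes to 2.3 kcal/mol at B3LYP-D3(BJ)/def2-SVP, 10.1 kcal/mol at M06-2X/def2-TZVP, 2.7 kcal/mol at PBE0-D3(BJ)/def2-SVP, 5.5 kcal/mol at ωB97X-D/def2-SVP and 8.2 kcal/mol at ωB97M-V/def2-TZVP. I take the shifts one by one. In electronic energy in the gas phase, the change from B3LYP-D3(BJ)/def2-SVP to PBE0-D3(BJ)/def2-SVP//B3LYP-D3(BJ)/def2-SVP moves the barrier, counted from the separated molecules, by 0.4 kcal/mol: the two values count as about the same. Then, in electronic energy in the gas phase, the change from B3LYP-D3(BJ)/def2-SVP to ωB97X-D/def2-SVP//B3LYP-D3(BJ)/def2-SVP raises the barrier, counted from the separated molecules, by 3.2 kcal/mol. Then, in electronic energy in the gas phase, the change from B3LYP-D3(BJ)/def2-SVP to M06-2X/def2-TZVP//B3LYP-D3(BJ)/def2-SVP raises the barrier, counted from the separated molecules, by 7.8 kcal/mol.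

The surroundings come after that. The barrier, counted from the separated molecules, rises by 1.3 kcal/mol on the way from the gas phase into a conductor-like polarizable continuum model of toluene, at B3LYP-D3(BJ)/def2-SVP, in electronic energy. The barrier, counted from the separated molecules, rises by 1.4 kcal/mol on the way from the gas phase into the SMD (solvation model based on density) continuum model of toluene, at B3LYP-D3(BJ)/def2-SVP, in electronic energy. Two further continuum models stand beside these. The barrier, counted from the separated molecules, rises by 2.3 kcal/mol on the way from the gas phase into a conductor-like polarizable continuum model of acetonitrile, at B3LYP-D3(BJ)/def2-SVP, in electronic energy. The barrier, counted from the separated molecules, rises by 2.3 kcal/mol on the way from the gas phase into the SMD (solvation model based on density) continuum model of acetonitrile, at B3LYP-D3(BJ)/def2-SVP, in electronic energy.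

Where does the step lead? The path shows a reaction energy of -67.9 kcal/mol between the minima at the two ends of the path, in electronic energy at ωB97M-V/def2-TZVP//B3LYP-D3(BJ)/def2-SVP in the gas phase. The geometry's own level shows a reaction energy of -61.5 kcal/mol between the minima at the two ends of the path, in electronic energy at B3LYP-D3(BJ)/def2-SVP in the gas phase. The step shows a reaction energy of -72.5 kcal/mol between the separate, relaxed molecules of the two sides, in electronic energy at ωB97M-V/def2-TZVP//B3LYP-D3(BJ)/def2-SVP in the gas phase. The blind forecast of -48.0 kcal/mol for the reaction energy in electronic energy between the separate, relaxed molecules of the two sides at ωB97M-V/def2-TZVP//B3LYP-D3(BJ)/def2-SVP in the gas phase came out 24.5 kcal/mol too high.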